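How far have the two new bonds come by the time this step reaches its saddle point? The drawing leaves that open, so start from what it does show: `Cl[C:3]#[N+:5][O-:4].COC[C:2](C)=[S:9]>>COC[C@@:2]1(C)[O:4][N:5]=[C:3](Cl)[S:9]1`.

As drawn, from left to right, this step is a 1,3-dipolar cycloaddition of a nitrile oxide to a thiocarbonyl group.

Partner A is `[O-:4][N+:5]#[C:3]Cl`, which bears C3, O4 and N5, and partner B is `COC[C:2](C)=[S:9]`, which bears C2 and S9.

What can be read off the structures? In partner A, C3 carries the chlorine and is drawn triple-bonded to N5, which has a formal positive charge and holds O4, with its formal negative charge. In partner B, C2 carries a methyl group and a methoxymethyl group and is drawn double-bonded to S9. Two bonds have to form, C3-S9 and O4-C2. S9-C2 drops to a single bond, and C3-N5 is drawn triple on the left and double on the right. In the product, O4 is bonded to N5 and C2, and S9 to C2 and C3, so the ring runs C2, O4, N5, C3, S9. That ring is five-membered, and the formal charges are gone.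

Before any number enters, one question stands open: is one of the two new bonds further along than the other at the saddle point? The distances have to be known. The optimised structure has C3-S9 at 2.56 Å and O4-C2 at 2.43 Å at the transition state. For scale, the calculation has C3-S9 at 1.77 Å at the product end of the path and O4-C2 at 1.44 Å.

A distance alone leaves open how much bonding is present, so the next thing to know is the bond order. Bond orders are Wiberg bond orders in the IAO basis and charges are IAO charges, at B3LYP-D3(BJ)/def2-SVP. The bond order of C3-S9 at the transition state, 0.20, and that of O4-C2, 0.16, are about the same. The two forming bonds have made 18% of their change in bond order on average at the transition state. Is either bond further along, then? At the transition state, C3-S9 and O4-C2 are about equally far along. And what of the multiple bonds drawn on the two partners? They show a bond order of 2.12 for C3-N5 at the transition state and a bond order of 1.65 for S9-C2.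

Where on the path does this saddle point lie? The transition state is early, and the path has a single stage.

How high is it? The level is ωB97M-V/def2-TZVP//B3LYP-D3(BJ)/def2-SVP in the gas phase and the energies are given in free energy (harmonic, 1 M), unless something else is named; a barrier is counted from the separated molecules. The calculation gives a barrier in free energy (harmonic, 1 M) above the separated molecules at ωB97M-V/def2-TZVP//B3LYP-D3(BJ)/def2-SVP in the gas phase that comes to 13.5 kcal/mol.

What does it cost to bend each partner into shape? The electronic distortion energy of partner B at B3LYP-D3(BJ)/def2-SVP in the gas phase, 2.5 kcal/mol, is smaller than that of partner A, 7.8 kcal/mol. Beside these stands an electronic interaction energy of -12.7 kcal/mol between the two distorted partners at the transition state at B3LYP-D3(BJ)/def2-SVP in the gas phase.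

Which orbital pair lies closer across the two partners, and does either partner stand out as the giver of electrons? The gap from the HOMO of partner A to the LUMO of partner B at B3LYP-D3(BJ)/def2-SVP, 5.1 eV, and the gap from the HOMO of partner B to the LUMO of partner A at B3LYP-D3(BJ)/def2-SVP, 5.3 eV, are about the same.

Where does the step end? It closes with a reaction energy in free energy (harmonic, 1 M) between the separate, relaxed molecules of the two sides at ωB97M-V/def2-TZVP//B3LYP-D3(BJ)/def2-SVP in the gas phase that comes to -41.5 kcal/mol.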